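`C[C:3]#[N+:9][C-:6](F)[CH:2]=[CH2:5]>>C[C:3]1=[N:9][C:6](F)=[CH:2][CH2:5]1`

`C[C-:6]([CH:2]=[CH2:5])[N+:9]#[C:3]C>>C[C:6]1=[CH:2][CH2:5][C:3](C)=[N:9]1`

The pair shown is made of two reactions of a single class: each time, from left to right as drawn, a 1,5-electrocyclisation of a C-vinyl nitrile ylide.

The fluoro member carries a fluorine atom on C6 where the methyl member carries a methyl group, and that is the single change between the two reactions. The left-hand side of each is an open chain: C5 is doubly bonded to C2, C2 is joined to C6, C6 to N9, and N9 is triply bonded to C3, with a formal positive charge on N9 and a formal negative charge on C6. The right-hand side of each is an uncharged five-membered ring. C3-C5 is the new bond, and it closes that ring. C2-C5 drops to a single bond and C6-C2 rises to a double bond. The triple bond at N9 is gone, and a double bond to C3 stands in its place. On both sides the changed group stands on C6, an atom whose bond to C2 changes, two bonds from C3 and two bonds from C5.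

Gas phase and electronic energy are common to the four reaction energies; two reaction energies within 1.0 kcal/mol of each other are too close to call; otherwise the more negative one is named as the lower; a reaction energy is, for both members, the difference between the reactant and the product, each at its lowest located minimum, left-hand side subtracted from right-hand side; the four numbers rest on the structures optimised at B3LYP-D3(BJ)/def2-SVP.

The reaction energies at B3LYP/def2-SVP are -43.5 kcal/mol (the fluoro member) and -41.4 kcal/mol (the methyl member): the fluoro member is lower in reaction energy by 2.1 kcal/mol.

At B3LYP-D3(BJ)/def2-SVP, -45.0 kcal/mol is computed as the reaction energy of the fluoro member, -42.4 kcal/mol as that of the methyl member, so that the fluoro member lies 2.6 kcal/mol lower.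

Subtracting the fluoro member's reaction energy from the methyl member's gives the energy of a formal exchange: the methyl member's reaction forwards, the fluoro member's backwards.

On going from B3LYP/def2-SVP to B3LYP-D3(BJ)/def2-SVP the reaction energy of the fluoro member shifts by -1.5 kcal/mol, the one of the methyl member by -1.0 kcal/mol; the difference reads +2.1 kcal/mol at B3LYP/def2-SVP and +2.6 kcal/mol at B3LYP-D3(BJ)/def2-SVP and so changes by 0.5 kcal/mol.

For 121 counted pairs from 108 reactions of the class, the median shift of a reaction energy is 0.9 kcal/mol in size, the median change of a difference 0.5 kcal/mol; eight in ten differences change by 0.9 kcal/mol or less; of 87 pairs with a lower member at B3LYP/def2-SVP, that member is still the lower at B3LYP-D3(BJ)/def2-SVP in 78, the other one in none, and the call is too close in 9; this pair is one of the pairs counted for the class.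

In the case of one more pair from this class, estimate the difference at B3LYP-D3(BJ)/def2-SVP by the one at B3LYP/def2-SVP; eight times out of ten the two lie within 0.9 kcal/mol; in 78 of the 87 ranked pairs the lower member stays the same; for a single reaction energy the median shift is 0.9 kcal/mol: above a difference's 0.5 kcal/mol, yet under twice that; the accuracy of either level is not what these counts test.

Held against that rule, this pair's difference changes by 0.5 kcal/mol, within the rule's 0.9 kcal/mol; the ranking is the same both times: the fluoro member lies lower at B3LYP/def2-SVP and at B3LYP-D3(BJ)/def2-SVP.

How often such an estimate holds was counted on some computed cases of the class; for further cases it may hold less often.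

With the geometries unchanged, a better level, ωB97M-V/def2-TZVP, gives reaction energies of -53.9 kcal/mol for the fluoro member and -52.0 kcal/mol for the methyl member.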